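I start from the step as drawn: `[H]/N=N\[C:6](=O)[NH:8][CH3:7]>>[NH:8]=[CH2:7].[H]/N=N\[CH:6]=O`.

At first sight the forecaster thought of a four-center fragmentation. It pictured H7 leaving the methyl carbon C7 and crossing over N8 to the carbonyl carbon C6. It pictured N8-C6 coming apart in the same motion.

I check that against the drawing before going on. C7 carries H7 and is bonded to N8. N8 is bonded to C6. C6 carries the carbonyl oxygen and the diazenyl group. On the product side, C6 holds the former H7 and keeps its oxygen, and N8 and C7 stand alone as a small molecule of their own. So C6-H7 forms, C7-H7 breaks and N8-C6 breaks. C7-N8 rises to a double bond. The reacting atoms C7, H7, C6 and N8 make a ring of four atoms at the transition state. That much is settled. I move on.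

Next, the height of the climb as the forecaster saw it. The forecaster reasoned that a shift of hydrogen between two carbons joined through nitrogen would be forbidden in the orbital sense. It reasoned that the saddle point would be tight. It argued that nothing in this molecule would relieve that. The forecaster mistook the methyl carbon for an unactivated one, though its C-H bonds are α to the amide nitrogen, and assumed a departing hydrogen with no acidity. It expected the carbonyl carbon to be a poor hydride acceptor as long as N8 stayed bound. The forecaster judged the diazenyl group and the growing carbon-nitrogen double bond to be minor corrections. It concluded that the barrier would exceed that of any ordinary polar step.

Then the shape of the saddle point. The forecaster expected C6-H7 to stay stretched because a trigonal carbon would be a reluctant acceptor. It expected N8-C6 to be elongated as well. The electrons of that bond should be on their way into the new double bond before the hydrogen transfer could finish. The forecaster reasoned that forming and breaking would be evenly advanced. It concluded that the transition state would be central.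

Now I turn to the calculation and take one question at a time. The path comes first: the path has a single stage. Along the path C7-H7 and C6-H7 change together. The saddle point carries a single imaginary frequency of 1149i cm-1. C7-H7 makes up 59% of the stretching of the three forming and breaking bonds in the imaginary mode. C6-H7 makes up 36% of the stretching of the three forming and breaking bonds in the imaginary mode. N8-C6 makes up 5% of the stretching of the three forming and breaking bonds in the imaginary mode.

Now the energy. Energies are given in electronic energy at M06-2X/def2-TZVP//B3LYP-D3(BJ)/def2-SVP in the gas phase, unless something else is named, and a barrier is counted from the minimum at the reactant end of the path. The calculation gives a 95.7 kcal/mol barrier in electronic energy above the minimum at the reactant end of the path at M06-2X/def2-TZVP//B3LYP-D3(BJ)/def2-SVP in the gas phase. The blind forecast of 71.0 kcal/mol for the barrier in electronic energy above the minimum at the reactant end of the path at M06-2X/def2-TZVP//B3LYP-D3(BJ)/def2-SVP in the gas phase lies 24.7 kcal/mol under the calculated value. For the whole step I note a 40.2 kcal/mol reaction energy in electronic energy between the minima at the two ends of the path at M06-2X/def2-TZVP//B3LYP-D3(BJ)/def2-SVP in the gas phase.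

Now the geometry, bond by bond. I take the forming bond. The optimised structure has C6-H7 at 1.27 Å at the transition state. The forecast of 1.45 Å for C6-H7 is 0.18 Å longer than the calculated value. At the end of the step I read C6-H7 at 1.10 Å at the product end of the path.

I take the bond that H7 leaves. Its two values are C7-H7 at 1.10 Å at the reactant end of the path and C7-H7 at 1.68 Å at the transition state.

I take the bond to nitrogen. Its two values are N8-C6 at 1.35 Å at the reactant end of the path and N8-C6 at 1.61 Å at the transition state. The forecast of 1.92 Å for N8-C6 is 0.31 Å longer than the calculated value.

Lengths are done. I go on to electrons, with one definition for this part: by bond order is meant the Wiberg bond order in the IAO basis, by charge the IAO charge, at B3LYP-D3(BJ)/def2-SVP. The saddle point has a bond order of 0.59 for C6-H7 at the transition state and a bond order of 0.23 for C7-H7. It also has a bond order of 0.70 for N8-C6 and a bond order of 1.28 for C7-N8.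

I compare each atom at two points of the path. For the migrating atom I find H7 with a charge of 0.14 e at the reactant end of the path and H7 with a charge of 0.05 e at the transition state. For its old carbon I find C7 with a charge of -0.28 e at the reactant end of the path and C7 with a charge of -0.02 e at the transition state. For its new carbon I find C6 with a charge of 0.45 e at the reactant end of the path and C6 with a charge of 0.35 e at the transition state. For the nitrogen I find N8 with a charge of -0.29 e at the reactant end of the path and N8 with a charge of -0.40 e at the transition state.

How far has each bond come? C6-H7 stands at 64% of its change in bond order. C7-H7 stands at 76% of its change in bond order. N8-C6 stands at 47% of its change in bond order. On average the three forming and breaking bonds stand at 62% of their change in bond order. The calculation adds a synchronicity of 0.88 at the transition state. That leaves the look of the saddle point: the blind forecast that the transition state would be central does not hold: this is a late transition state.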